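Student: How high is the barrier when `NC(=O)O` and `C=NN` combine to `C=NOC(N)(N)O`, and what does the transition state look like?

Let us begin with what a forecaster could see, and what stayed hidden. It saw the drawn structures, the list of bonds that change, and the question. It saw nothing of what the calculation gives. The labelled reaction is `N[C:4](O)=[O:3].C=[N:9][NH2:5]>>C=[N:9][O:3][C:4](N)(O)[NH2:5]`. Reading it off the drawing, C4-N5 forms, O3-N9 forms and N5-N9 breaks. C4-O3 is drawn double in the reactant and drops to a single bond in the product. The four reacting atoms C4, O3, N9 and N5 make up a ring of four at the saddle point.

From that alone, the forecaster reasoned toward a barrier. It reasoned that a ring of four atoms would give poor orbital overlap. The forecaster argued that the nitrogen-nitrogen bond would resist breaking while the two new bonds were only partly made. It thought that the hydroxyl and amino groups on the carbonyl carbon would steady the reactant and would oppose pyramidalisation there. The forecaster pictured the imine nitrogen having to reorganise its lone pair and its pi system while it took on a new bond. Each of these points, in the forecaster's view, should push the barrier up.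

On the look of the transition state, the forecaster reasoned that a strong carbonyl pi bond would be traded for a nitrogen-oxygen single bond. It expected the saddle point to be late for that reason, with the forming bonds fairly short. The forecaster judged attack of the amino lone pair on the carbonyl carbon to be the natural opening motion, so it expected the carbon-nitrogen contact to be the tighter of the two new ones.

Now to the calculation.

Bond orders (Wiberg, IAO basis) and IAO charges are ours, at B3LYP-D3(BJ)/def2-SVP on the geometries of the RGD1 data set. The saddle point and the energies are that set's own: electronic energies at B3LYP-D3/TZVP in the gas phase, each side as the set optimised it, each molecule on its own. The set assigned the saddle point to this reaction with a trained classifier, and it reports no path followed from it at a DFT level.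

Geometry comes before energy. The saddle point shows lengths of 1.50 Å for C4-N5 and 2.06 Å for O3-N9 and 2.00 Å for N5-N9 at the transition state. The bond orders give the same atoms a second description: the calculation finds a bond order of 0.85 for C4-N5 and a bond order of 0.50 for N5-N9. On the two new bonds, the bond order of O3-N9 at the transition state, 0.41, is smaller than that of C4-N5, 0.85. For the carbonyl bond the calculation gives a bond order of 1.16 for C4-O3 at the transition state.

How far has each bond changed at that one picture? C4-N5 has made 86% of its change in bond order, and O3-N9 has made 40% of its change in bond order. For the breaking bond, N5-N9 has made 57% of its change in bond order. As an overall figure, on average the three forming and breaking bonds stand at 61% of their change in bond order. The calculation also gives a synchronicity of 0.79 at the transition state.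

The charges can be set beside this. The calculation puts a charge of 0.58 e on C4 at the transition state and a charge of -0.56 e on O3. On the two nitrogen atoms it puts a charge of -0.36 e on N5 and a charge of -0.05 e on N9.

Then the energies, which answer your opening question. The calculation gives a barrier above the separate reactants that comes to 75.1 kcal/mol. Between the two sides it gives a 16.7 kcal/mol reaction energy. For the way back it gives a 58.4 kcal/mol reverse barrier above the product.

What remains is to go through the forecast item by item. On the position of the transition state: the blind forecast that the transition state would be late holds: this is a late transition state. On the carbon-nitrogen distance: the blind forecast of 1.80 Å for C4-N5 at the transition state came out 0.30 Å too long. On the oxygen-nitrogen distance: the forecast of 1.95 Å for O3-N9 came out 0.11 Å too short, which counts as a hit. On the height of the barrier: the blind forecast of 54.0 kcal/mol for the barrier came out 21.1 kcal/mol too low.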